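`C[C:7]#[N+:2][CH2-:3].C[Si](C)(C)[C:5]#[CH:6]>>C[Si](C)(C)[C:5]1=[CH:6][CH2:3][N:2]=[C:7]1C`

`C[C:7]#[N+:2][CH2-:3].CC(C)(C)[C:5]#[CH:6]>>CC(C)(C)[C:5]1=[CH:6][CH2:3][N:2]=[C:7]1C`

Each of the two reactions drawn here, read from left to right, is a 1,3-dipolar cycloaddition of a nitrile ylide to an alkyne.

The two structures differ at one place, the group on C5 of the alkyne. In the trimethylsilyl member that group is joined to C5 through silicon; in the tert-butyl member it is joined through a quaternary carbon bearing three methyl groups. C5 is itself a reacting atom: it gains a new bond to C7. The ylide is the same molecule in both members, with a methyl group on C7, a carbon-nitrogen triple bond from C7 to the positively charged N2, and a single bond from N2 to C3, a methylene end with a formal negative charge. The alkyne is terminal, with a triple bond between C5 and C6 and a hydrogen on C6. In both members two bonds form, C7-C5 and C3-C6, and no bond is drawn as breaking. C5-C6 is a double bond in the product, and the carbon-nitrogen triple bond of the ylide is a double bond there too. Each product is a neutral five-membered ring made up of C5, C6, C3, N2 and C7, in which C3 is a ring methylene.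

The zero of both barriers is the separated molecules; the energies at both levels rest on the geometries optimised at B3LYP-D3(BJ)/def2-SVP; two barriers that lie 1.0 kcal/mol or less apart count as too close to call; the kind of energy and the medium stay the same throughout: electronic energy, in the gas phase.

At M06-2X/def2-TZVP the barrier is 5.9 kcal/mol for the trimethylsilyl member and 9.0 kcal/mol for the tert-butyl member; the gap is 3.1 kcal/mol, and the lower barrier is the trimethylsilyl member's.

For the trimethylsilyl member the barrier at ωB97M-V/def2-TZVP is 5.6 kcal/mol, for the tert-butyl member it is 8.5 kcal/mol, a gap of 2.9 kcal/mol with the trimethylsilyl member as the lower.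

Between M06-2X/def2-TZVP and ωB97M-V/def2-TZVP the two barriers move by -0.3 kcal/mol (the trimethylsilyl member) and -0.5 kcal/mol (the tert-butyl member); the gap between the two, counted as the tert-butyl member's barrier less the trimethylsilyl member's, changes from +3.1 kcal/mol to +2.9 kcal/mol, by 0.2 kcal/mol.

For the 218 pairs counted in this class, which 239 reactions make up, the sizes of the moves have these medians: 0.4 kcal/mol for a barrier, 0.2 kcal/mol for a gap; for eight of ten gaps the move is 0.3 kcal/mol or less; the order that is called at M06-2X/def2-TZVP, in 131 pairs, stands at ωB97M-V/def2-TZVP in 126, is turned round in none and is too close to call in 5; this pair is one of those counted.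

For a further pair of this class, what the gap is at M06-2X/def2-TZVP serves as the estimate at ωB97M-V/def2-TZVP, and eight of ten stay within 0.3 kcal/mol of that; against a gap's 0.2 kcal/mol, a barrier's own median move is 0.4 kcal/mol: twice as much or more; what is counted is what the change of level does to a pair's gap, not the error of either level.

This pair's gap moves by 0.2 kcal/mol, within the allowance of 0.3 kcal/mol; the order of the two holds, with the trimethylsilyl member the lower at M06-2X/def2-TZVP as at ωB97M-V/def2-TZVP.

How often such an estimate holds was counted on some computed cases of the class; for further cases it may hold less often.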